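In `N#Cc1cc[nH:3][c:5](=[O:8])n1.[OH2:9]>>N#Cc1cc[n:3][c:5]([OH:8])n1.[OH2:9]`, H3-N3 and O9-H9 break, and H3-O9 and O8-H9 form. C5-O8 drops to a single bond. The step drawn here, read from left to right, is a tautomerisation by a 1,3-proton shift over one relay molecule. Partner A is `N#Cc1cc[nH:3][c:5](=[O:8])n1`, which bears H3, N3, C5 and O8, and partner B is `[OH2:9]`, which bears H9 and O9. Partner A is built on a six-membered ring with two ring nitrogens: N3, which carries H3, and a second nitrogen with no hydrogen on it. C5 lies between these two nitrogens and carries O8, and a cyano group is attached to the ring carbon next to the second nitrogen. H3 thus has to pass from N3 to O9 and H9 from O9 to O8, so partner B takes up one hydrogen and hands on another.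

How long are the four bonds at the saddle point? How far has each one come, and where between the two ends of the path does this structure lie? Which partner gives up charge?

The optimised saddle point has lengths of 1.12 Å for H3-O9 and 1.40 Å for O8-H9 and 1.43 Å for H3-N3 and 1.09 Å for O9-H9 at the transition state. For the two bonds that break, the starting structure has H3-N3 measuring 1.03 Å at the reactant end of the path and O9-H9 measuring 0.98 Å. For the two new bonds, the final structure has H3-O9 measuring 0.98 Å at the product end of the path and O8-H9 measuring 1.00 Å. In the account of progress and charge, by bond order is meant the Wiberg bond order in the IAO basis, by charge the IAO charge, at B3LYP-D3(BJ)/ma-def2-SVP (with p functions on hydrogen). For the hydrogen leaving N3, along the path H3-O9 and H3-N3 change together, and H3-O9 stands at 62% of its change in bond order at the transition state. For the hydrogen leaving O9, along the path O8-H9 and O9-H9 change together, and O8-H9 stands at 35% of its change in bond order at the transition state. The bond order of H3-O9 at the transition state, 0.52, is larger than that of O8-H9, 0.30. Over the whole set of bonds, on average the four forming and breaking bonds stand at 48% of their change in bond order at the transition state. The saddle point has a synchronicity of 0.81 at the transition state. This is a central transition state. Along the path the bonds change in one stage.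

As for the flow of charge, partner B has given up 0.17 e of charge at the transition state, and partner A has taken up 0.17 e of charge at the transition state. O9 carries a charge of -0.74 e on O9 at the reactant end of the path and a charge of -0.59 e on O9 at the transition state. Among the frontier orbitals, the gap from the HOMO of partner A to the LUMO of partner B at B3LYP-D3(BJ)/ma-def2-SVP (with p functions on hydrogen), 8.6 eV, is larger than the gap from the HOMO of partner B to the LUMO of partner A at B3LYP-D3(BJ)/ma-def2-SVP (with p functions on hydrogen), 5.8 eV.

How high is the climb to this saddle point, and where does the step end? The setting, unless another is named: electronic energy with zero-point energy, ωB97M-V/def2-TZVP//B3LYP-D3(BJ)/ma-def2-SVP (with p functions on hydrogen), a conductor-like polarizable continuum model of water, with a barrier measured from the complex of the two partners; the geometries were optimised in that medium too. The calculation gives a 12.1 kcal/mol barrier at ωB97M-V/def2-TZVP//B3LYP-D3(BJ)/ma-def2-SVP (with p functions on hydrogen) in a conductor-like polarizable continuum model of water, in electronic energy with zero-point energy, above the complex of the two partners. The step ends with a 1.9 kcal/mol reaction energy at ωB97M-V/def2-TZVP//B3LYP-D3(BJ)/ma-def2-SVP (with p functions on hydrogen) in a conductor-like polarizable continuum model of water, in electronic energy with zero-point energy, between the minima at the two ends of the path.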